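`C[C:4]1=[N:9][N:6]=[C:1](N)C1`

One new bond has to be made: C1-C4 forms. Nothing is broken outright. I write the reactant down, `C[C:4]1=[N:9][N:6]=[C:1](N)C1`, and the product beside it, `C[C:4]12C[C:1]1(N)[N:6]=[N:9]2`.

I read the reactant. It is a five-membered ring. C4 carries the methyl group and is drawn with a double bond to N9. N9 is joined to N6 by a single bond. N6 is drawn with a double bond to C1, and C1 carries the amino group. One methylene carbon links C1 and C4 and closes the ring.

Now the product. C1 and C4 are bonded to each other. With the methylene carbon they make a three-membered ring. With N6 and N9 they make a four-membered ring. The two rings share the new bond.

The drawn bond orders shift as well. C1-N6 drops to a single bond. C4-N9 drops to a single bond. N6-N9 rises to a double bond. That is the whole bookkeeping: one bond made, three changed in order.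

What is open? Where on the path does the transition state lie? How long is C1-C4 there, and how high does the energy stand? Does the path run in one go, or does it halt somewhere on the way?

I settle the conventions, then I walk. On bond orders: by bond order is meant the Wiberg bond order in the IAO basis. On energies: barriers are counted from the minimum at the reactant end of the path; unless something else is named they are given in electronic energy, in the gas phase, at B3LYP-D3(BJ)/def2-SVP.

I start on the reactant side of the top and keep my eye on the two ring carbons, C1 and C4, across the methylene bridge. How close have they come, and what has that cost? In the calculation, 28% into the stretch of the path in which the bonds change, the electronic energy at B3LYP-D3(BJ)/def2-SVP in the gas phase stands at 77.5 kcal/mol above the minimum at the reactant end of the path; C1-C4 is 1.86 Å long (bond order 0.35).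

Next I want the top itself. On its place, the transition state lies at 42% of the stretch of the path in which the bonds change. By the same measure, judged by how far the bond changes have come, the transition state is central. And the new bond, when does it reach its midpoint? The computed path says that C1-C4 is half changed at 40% of the stretch of the path in which the bonds change.

I step past the top and look at the same pair of carbons again. What are the distance and the bond order now, and where does the energy stand? Here, 51% into the stretch of the path in which the bonds change, the electronic energy at B3LYP-D3(BJ)/def2-SVP in the gas phase stands at 78.3 kcal/mol above the minimum at the reactant end of the path; C1-C4 is 1.75 Å long (bond order 0.59).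

Is there a halt anywhere on the way? As for the shape, the path runs in one stage.

That leaves the height of the climb. From the path's own top I take a 78.7 kcal/mol barrier in electronic energy above the minimum at the reactant end of the path at B3LYP-D3(BJ)/def2-SVP in the gas phase. The second level, on the same geometries, yields a 78.1 kcal/mol barrier in electronic energy above the minimum at the reactant end of the path at ωB97M-V/def2-TZVP//B3LYP-D3(BJ)/def2-SVP in the gas phase.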